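What happens, bond by bond and in energy, in the step `NC(N)=NC(=O)c1n[c:1]([Cl:3])c(NCc2ccc(Cl)cc2)nc1N.C1CC[NH:4]C1>>NC(N)=NC(=O)c1n[c:1]([NH+:4]2CCCC2)c(NCc2ccc(Cl)cc2)nc1N.[Cl-:3]`?

In the substrate `NC(N)=NC(=O)c1n[c:1]([Cl:3])c(NCc2ccc(Cl)cc2)nc1N`, C1 is a carbon of a six-membered ring that holds two ring nitrogens, and it bears Cl3. One ring neighbour of C1 is a ring nitrogen; the other is a carbon that bears a chlorobenzylamino group. Further round the ring stand an amino group and a carbonyl group joined to a guanidine unit. The pyrrolidine `C1CC[NH:4]C1` brings N4, a ring nitrogen of a five-membered ring with one hydrogen on it. Two bonds change: C1-N4 forms and C1-Cl3 breaks. In the product N4 carries a hydrogen and a positive formal charge, and Cl3 is a chloride ion.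

This is an attack of a neutral amine on a heteroaryl carbon that bears chlorine.

The forecaster reasoned that creating separated charges from neutral partners would be costly. The forecaster judged the ring to be only moderately activated. It thought the amino and benzylamino groups would donate electrons into the ring and make C1 less electrophilic. The forecaster argued that a poor charge-separated addition structure would place the transition state late. The forecaster pictured N4 close to bonding with C1 and C1-Cl3 clearly stretched. It expected the deactivated ring and the neutral nucleophile to make the climb costly.

The saddle point shows lengths of 1.82 Å for C1-N4 and 1.99 Å for C1-Cl3 at the transition state. Beside these stand C1-Cl3 at 1.74 Å at the reactant end of the path and C1-N4 at 1.47 Å at the product end of the path. For the forming bond, the blind forecast of 1.75 Å for C1-N4 at the transition state came out 0.07 Å too short. The forecast of 2.30 Å for C1-Cl3 came out 0.31 Å too long.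

Bond orders (Wiberg) and charges are from GFN2-xTB. The saddle point has a C1-N4 bond order of 0.48 at the transition state beside a C1-Cl3 bond order of 0.65. Which partner gives electrons? The pyrrolidine has given up charge at the transition state, and the substrate has taken up charge at the transition state.

How high is the step? All is gas phase and electronic energy, with the complex of the two partners as the zero, unless said otherwise. Geometries and energies come from OrbMol v2, a neural network potential. The step has a barrier of 30.7 kcal/mol. The blind forecast of 36.0 kcal/mol for the barrier came out 5.3 kcal/mol too high. Only one starting conformer was followed.

Where does the step finish? The calculation gives a reaction energy of -18.1 kcal/mol, between the minima at the two ends of the path, where the products lie together as an ion pair. The potential was fitted to reproduce ωB97M-V/def2-TZVPD. A fit to DFT on like steps lowered the energy of the saddle point by three tenths of a kcal/mol.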